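A forecaster looking at this step has the drawn structures, the list of bonds that change, the level and the medium; every number of the calculation stays hidden from it. The reaction as drawn is `C/C=[C:2](/[CH3:5])[CH2:7]O.[NH:1]=[CH2:4]>>CC=[C:2]=[CH2:5].O[CH2:7][CH2:4][NH2:1]`. Partner A is `C/C=[C:2](/[CH3:5])[CH2:7]O`, which bears C2, C5, H5 and C7, and partner B is `[CH2:4]=[NH:1]`, which bears N1 and C4. In partner A, C2 carries a double bond to the carbon that holds the other methyl group. C2 also carries two side groups: the methyl carbon C5, with H5 among its hydrogens, and the carbon C7, which holds the hydroxyl group. In partner B, N1 and C4 are joined by a double bond. Across the step C7-C2 breaks and C7-C4 forms, while H5-C5 breaks and N1-H5 forms. C5-C2 rises to a double bond and C4-N1 drops to a single bond. The reacting atoms form a ring of six atoms at the transition state: C2, C7, C4, N1, H5 and C5.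

The forecaster reasoned that the cost would lie in what the step sacrifices. Two sigma bonds would be lost, one between carbons and one from carbon to hydrogen. In return the forecaster expected one new carbon-carbon sigma bond, one nitrogen-hydrogen bond and a cumulated pi bond that would stabilise less than the pi bond of a normal alkene. The forecaster mistakenly thought that nothing would stabilise a radical or a cation at the cleaved carbon-carbon bond; in fact the hydroxyl group would stabilise either one at C7. On that mistaken view, the forecaster judged the hydroxyl group on C7 too remote from C2 to help. The forecaster concluded that the step should be strongly endothermic, so the transition state should be late. The forecaster expected a barrier above that of an ordinary ene reaction. A late transition state should have short forming bonds. The forecaster pictured C7-C4 as largely but not fully made. Hydrogen transfer was thought to be the easier part of the change. The forecaster expected N1-H5 to be almost finished at the saddle point, with a length only modestly beyond that of the completed bond.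

Now for the calculation. What follows is electronic energy at ωB97M-V/def2-TZVP on geometries from B3LYP-D3(BJ)/def2-SVP in the gas phase wherever nothing else is named, with each barrier counted from the separated molecules. With the saddle point and the minima on both sides kept as optimised at B3LYP-D3(BJ)/def2-SVP, the barrier in electronic energy above the separated molecules in the gas phase comes to 86.5 kcal/mol at B3LYP-D3(BJ)/def2-SVP, 94.7 kcal/mol at M06-2X/def2-TZVP and 97.7 kcal/mol at ωB97M-V/def2-TZVP. The blind forecast of 55.0 kcal/mol for the barrier in electronic energy above the separated molecules at ωB97M-V/def2-TZVP//B3LYP-D3(BJ)/def2-SVP in the gas phase came out 42.7 kcal/mol too low. For the step as a whole, the calculation gives a reaction energy in electronic energy between the separate, relaxed molecules of the two sides at ωB97M-V/def2-TZVP//B3LYP-D3(BJ)/def2-SVP in the gas phase that comes to 10.6 kcal/mol. Each partner pays for its new shape at the saddle point. Partner A requires 142.1 kcal/mol of electronic energy to distort partner A into its transition-state shape at B3LYP-D3(BJ)/def2-SVP in the gas phase. Partner B requires 13.1 kcal/mol of electronic energy to distort partner B into its transition-state shape at B3LYP-D3(BJ)/def2-SVP in the gas phase. Next comes an electronic interaction energy of -68.6 kcal/mol between the two distorted partners at the transition state at B3LYP-D3(BJ)/def2-SVP in the gas phase.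

The geometry is the next question, and the path runs in one stage. At the new carbon-carbon contact, the optimised structure has C7-C4 measuring 2.31 Å at the transition state, against C7-C4 measuring 1.53 Å at the product end of the path. The blind forecast of 2.15 Å for C7-C4 at the transition state came out 0.16 Å too short. The nitrogen-hydrogen contact across the ring comes with N1-H5 measuring 1.04 Å, against N1-H5 measuring 1.02 Å at the product end of the path. The blind forecast of 1.30 Å for N1-H5 at the transition state came out 0.26 Å too long. Of the two bonds that break, one has C7-C2 measuring 1.52 Å at the reactant end of the path and C7-C2 measuring 2.00 Å at the transition state. The other has H5-C5 measuring 1.11 Å at the reactant end of the path and H5-C5 measuring 2.07 Å at the transition state.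

What remains is how far each bond has come. By bond order is meant the Wiberg bond order in the IAO basis, by charge the IAO charge, at B3LYP-D3(BJ)/def2-SVP. The two bonds that only change their order come with a bond order of 1.64 for C5-C2 at the transition state and a bond order of 1.36 for C4-N1. For the bonds that form, C7-C4 stands at 35% of its change in bond order, and N1-H5 stands at 87% of its change in bond order. For the bonds that break, C7-C2 stands at 51% of its change in bond order, and H5-C5 stands at 92% of its change in bond order. Along the path H5-C5 and N1-H5 change together. On average the four forming and breaking bonds stand at 66% of their change in bond order at the transition state. The saddle point has a synchronicity of 0.77 at the transition state. The blind forecast that the transition state would be late holds: the saddle point is late.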